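How high is the barrier for this step, and which number do I mean when I say "the barrier"?

Let us begin with the drawing, because that is what you can read without any calculation: `C[C:6](=[CH2:5])[C:3](F)=[CH2:1].C/[N:2]=[CH:4]/c1cccnc1>>C[C:6]1=[C:3](F)[CH2:1][C@@H:4](c2cccnc2)[N:2](C)[CH2:5]1`. In the first molecule a fluorine sits on C3 and a methyl group on C6, right between the methylene ends C1 and C5. In the second, the nitrogen N2 carries a methyl group and the imine carbon C4 carries a pyridine ring.

As drawn, from left to right, this step is a hetero-Diels-Alder reaction of a diene with a heterodienophile.

Two bonds form, C1-C4 and C5-N2. C4-N2 drops to a single bond, and so do C1-C3 and C6-C5, while C3-C6 rises to a double bond. At the transition state the reacting atoms form a ring of six atoms, and the arrangement is endo.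

Before any number, consider what a forecaster made of these structures. The forecaster reasoned that a neutral imine without a strong activating group would be a reluctant partner for a diene. It expected only small help from the pyridine ring. It also expected the fluorine and the methyl group to make the diene ends somewhat electron-rich, which should favour bond formation at C4 a little. From this the forecaster expected a high barrier. The forecaster reasoned that two pi bonds would give way to two new single bonds. The forecaster expected a moderately exothermic reaction because it thought the carbon-nitrogen pi bond strong and the conjugation of the pyridine ring lost.

Now to the calculation. One saddle point can carry several numbers, and each answer depends on how it is counted. Unless something else is named, an energy here is an electronic energy at ωB97M-V/def2-TZVP on geometries from B3LYP-D3(BJ)/def2-SVP in the gas phase and a barrier is counted from the separated molecules.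

The climb to the saddle point comes out as a barrier that comes to 24.6 kcal/mol above the separated molecules, in electronic energy at ωB97M-V/def2-TZVP//B3LYP-D3(BJ)/def2-SVP in the gas phase. The blind forecast of 29.0 kcal/mol for the barrier in electronic energy above the separated molecules at ωB97M-V/def2-TZVP//B3LYP-D3(BJ)/def2-SVP in the gas phase lies 4.4 kcal/mol over the calculated value.

Now keep the geometries and change only the method that assigns the energies: the barrier in electronic energy above the separated molecules in the gas phase, always with the saddle point and the minima on both sides as optimised at B3LYP-D3(BJ)/def2-SVP, comes to 17.3 kcal/mol at B3LYP-D3(BJ)/def2-SVP, 18.3 kcal/mol at B3LYP-D3(BJ)/6-31G(d), 21.1 kcal/mol at M06-2X/6-31G(d), 15.2 kcal/mol at PBE0-D3(BJ)/def2-SVP and 24.6 kcal/mol at ωB97M-V/def2-TZVP. All of these numbers belong to one and the same saddle point, and each can be held against the method that made the geometries. Begin with one swap: in electronic energy in the gas phase, the change from B3LYP-D3(BJ)/def2-SVP to B3LYP-D3(BJ)/6-31G(d)//B3LYP-D3(BJ)/def2-SVP moves the barrier, counted from the separated molecules, by 1.0 kcal/mol: the two values count as about the same. Next, in electronic energy in the gas phase, the change from B3LYP-D3(BJ)/def2-SVP to M06-2X/6-31G(d)//B3LYP-D3(BJ)/def2-SVP raises the barrier, counted from the separated molecules, by 3.8 kcal/mol. Finally, in electronic energy in the gas phase, the change from B3LYP-D3(BJ)/def2-SVP to PBE0-D3(BJ)/def2-SVP//B3LYP-D3(BJ)/def2-SVP lowers the barrier, counted from the separated molecules, by 2.1 kcal/mol.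

That leaves the question of where the step leads. The step ends with a reaction energy that comes to -33.3 kcal/mol between the separate, relaxed molecules of the two sides, in electronic energy at ωB97M-V/def2-TZVP//B3LYP-D3(BJ)/def2-SVP in the gas phase. The blind forecast of -27.0 kcal/mol for the reaction energy in electronic energy between the separate, relaxed molecules of the two sides at ωB97M-V/def2-TZVP//B3LYP-D3(BJ)/def2-SVP in the gas phase lies 6.3 kcal/mol over the calculated value. The path has a reaction energy that comes to -23.1 kcal/mol between the minima at the two ends of the path, in electronic energy at ωB97M-V/def2-TZVP//B3LYP-D3(BJ)/def2-SVP in the gas phase. The same path has a reaction energy that comes to -21.1 kcal/mol between the minima at the two ends of the path, in electronic energy at B3LYP-D3(BJ)/def2-SVP in the gas phase.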